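Two bonds have to form in `C[C:9]#[N+:7][CH2-:3].CCO[CH:5]=[C:2](C)C>>CCO[C@H:5]1[C:9](C)=[N:7][CH2:3][C:2]1(C)C`: C9-C5 and C3-C2. I read the drawing. No bond is drawn as breaking, C5-C2 drops to a single bond, and N7-C9 drops from a triple to a double bond. The two new bonds close a ring through N7. C3 is the methylene end of `[CH2-:3][N+:7]#[C:9]C`, and C9 is the carbon that carries the methyl group. In `CCO[CH:5]=[C:2](C)C` the double bond runs from C5 to C2. C5 carries the ethoxy group and one hydrogen. C2 carries two methyl groups.

Now I change one thing. I replace the ethoxy group on C5 by a trifluoromethyl group, and the partner becomes `C[C:2](C)=[CH:5]C(F)(F)F`. The other molecule stays as it was. The change sits directly on C5, an atom that gains a bond. C2 stays one atom away from the group.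

I write down what is open. How high is the barrier with each group? How long is C9-C5 at each transition state, and how far has it come? Does C3-C2, one atom off the group, change at all?

I start with the barrier. Unless the sentence names something else, read every energy as electronic energy at ωB97M-V/def2-TZVP on geometries from B3LYP-D3(BJ)/def2-SVP in the gas phase and every barrier as measured from the separated molecules. For the two groups on C5, going from the trifluoromethyl member to the ethoxy member raises the barrier in electronic energy above the separated molecules at ωB97M-V/def2-TZVP//B3LYP-D3(BJ)/def2-SVP in the gas phase by 7.7 kcal/mol, from 4.9 kcal/mol to 12.6 kcal/mol.

Next I look at each transition state. C9-C5 ends on the carbon that carries the group, and I take that bond now. In the optimised structures, C9-C5 at the transition state of the trifluoromethyl member, 2.45 Å, is longer than that bond at the transition state of the ethoxy member, 2.34 Å. I want a scale for progress too. Bond orders are Wiberg bond orders in the IAO basis, at B3LYP-D3(BJ)/def2-SVP. On that scale, the share of its change in bond order that C9-C5 has made at the transition state of the trifluoromethyl member, 20%, is smaller than that at the transition state of the ethoxy member, 26%.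

Now I move to C3-C2, the bond one atom off the group. The two members are about the same in the C3-C2 distance and the share of its change in bond order that C3-C2 has made, all at the transition state.

I note that and turn to the balance inside each member. Which of the two new bonds has come further? With the trifluoromethyl group, C9-C5 at the transition state of the trifluoromethyl member, 2.45 Å, is shorter than C3-C2, 2.52 Å, and at the transition state of the trifluoromethyl member, C3-C2 and C9-C5 are about equally far along. With the ethoxy group, C3-C2 at the transition state of the ethoxy member, 2.52 Å, is longer than C9-C5, 2.34 Å, and at the transition state of the ethoxy member, C9-C5 and C3-C2 are about equally far along. As for the place on the path, the transition state is early in both members.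

Where does each step end? The reaction energy in electronic energy between the separate, relaxed molecules of the two sides at ωB97M-V/def2-TZVP//B3LYP-D3(BJ)/def2-SVP in the gas phase for the ethoxy member, -75.2 kcal/mol, is higher than that for the trifluoromethyl member, -77.4 kcal/mol.

I come back to the start. Does the C9-C5 distance at the transition state go along with the barrier?

In this pair the lower barrier in electronic energy above the separated molecules at ωB97M-V/def2-TZVP//B3LYP-D3(BJ)/def2-SVP in the gas phase goes with the longer C9-C5 distance at the transition state.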